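Drawn with labels on its reacting atoms, the step is `CC(C)=[C:3]1[O:2][C:4](=O)[C@H:8]1C(=O)C(F)(F)F>>CC(C)=[C:3]=[CH:8]C(=O)C(F)(F)F.O=[C:4]=[O:2]`. As drawn, from left to right, this step is a loss of carbon dioxide from a 4-alkylidene beta-lactone to an allene. The reactant holds a four-membered ring of C3, O2, C4 and C8, in which O2 links C3 to C4. C3 carries an exocyclic double bond to a carbon that bears two methyl groups. C4 is the lactone carbonyl carbon, with a doubly bonded oxygen outside the ring and O2 as its singly bonded neighbour. C8 is a stereocentre that bears one hydrogen and a ketone carbonyl group, whose carbon in turn carries a trifluoromethyl group. Two ring bonds break, C8-C4 and O2-C3, and they share no atom. C4-O2 rises to a double bond, and C4, now doubly bonded to two oxygens, is the carbon of carbon dioxide. C8-C3 rises to a double bond. C3 now bears double bonds to C8 and to the carbon with the two methyl groups, as the middle atom of an allene, and C8 is an allene end that bears the hydrogen and the ketone carbonyl group. B3LYP-D3(BJ)/def2-SVP for energies, geometries and harmonic frequencies alike, an ideal gas at 298.15 K and 1 atm; in this class one molecule passes through the saddle point, and barriers count from the reactant at its lowest located minimum. A Gibbs free energy of activation adds to the electronic barrier the changes in zero-point energy, thermal enthalpy and, times minus the temperature, entropy. -3.3 kcal/mol: that is the correction of this step, whose barrier is 37.5 kcal/mol in electronic energy and 34.2 kcal/mol in free energy. A lone molecule gives up neither its translation nor much of its rotation on the way up, so the entropy term stays small: -1.1 kcal/mol. 60 steps counted for the class: a median correction of -3.9 kcal/mol, four in five between -4.5 kcal/mol and -3.1 kcal/mol; this step's correction lies inside that range. With 3.9 kcal/mol taken off, the electronic barrier met the barrier in free energy within 0.8 kcal/mol in at least four of five counted steps; the same serves for a further step of the class. Here: 37.5 kcal/mol less 3.9 kcal/mol leaves 33.6 kcal/mol, against 34.2 kcal/mol computed: 0.6 kcal/mol apart, inside the margin.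

How often such an estimate holds was counted on some computed cases of the class; for further cases it may hold less often.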